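`C[C:5]1=[C:7](N)C[C@@H:4](C)[C:9]1=O`

Four atoms carry the whole change, and at the saddle point they form a ring: C4, C7, C5 and C9. What do the drawn structures say about them? The reactant `C[C:5]1=[C:7](N)C[C@@H:4](C)[C:9]1=O` is a five-membered ring in which the carbonyl carbon C9 is bonded both to C4, which bears a methyl group, and to C5, which is doubly bonded to the amino-bearing C7. In the product `C[C:5](=[C:9]=O)[C@@:7]1(N)C[C@H:4]1C` the bond C4-C9 breaks and the bond C4-C7 forms, so C4 leaves the carbonyl carbon and attaches to C7. A three-membered ring results, made of C7, C4 and the methylene carbon between them. C9-C5 rises to a double bond, while C7-C5 drops to a single bond. The carbonyl carbon ends up outside any ring, doubly bonded on both sides.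

What has to be fixed before any energy means something? A convention, and it is this: energies are given in electronic energy at B3LYP-D3(BJ)/def2-SVP in the gas phase, unless something else is named, and a barrier is counted from the minimum at the reactant end of the path. The saddle point and the two minima beside it were optimised at B3LYP-D3(BJ)/def2-SVP.

A barrier is always a barrier at some level. How does this one respond when the dispersion term is left out? How does it respond when another level is applied to the same structures? And which way does each change go?

Start with the dispersion term: at B3LYP-D3(BJ)/def2-SVP, in electronic energy, the D3(BJ) dispersion term moves the barrier, counted from the minimum at the reactant end of the path, by 0.1 kcal/mol, which counts as about the same. Then comes the next level, where, set against B3LYP-D3(BJ)/def2-SVP, M06-2X/def2-TZVP//B3LYP-D3(BJ)/def2-SVP moves the barrier, counted from the minimum at the reactant end of the path, by 0.6 kcal/mol, which counts as about the same, both in electronic energy in the gas phase. The remaining level gives its own answer: set against B3LYP-D3(BJ)/def2-SVP, ωB97M-V/def2-TZVP//B3LYP-D3(BJ)/def2-SVP raises the barrier, counted from the minimum at the reactant end of the path, by 1.9 kcal/mol, both in electronic energy in the gas phase.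

How high, then, is the barrier itself at each of these levels, taken in the same order? The calculation gives the full set: keeping the structures of the saddle point and of the minima on both sides as B3LYP-D3(BJ)/def2-SVP gave them, the barrier in electronic energy above the minimum at the reactant end of the path in the gas phase is 77.5 kcal/mol at B3LYP-D3(BJ)/def2-SVP, 77.4 kcal/mol at B3LYP/def2-SVP, 78.1 kcal/mol at M06-2X/def2-TZVP and 79.4 kcal/mol at ωB97M-V/def2-TZVP.

What does the step cost between its two end points? At the geometry's own level the calculation gives a reaction energy in electronic energy between the minima at the two ends of the path at B3LYP-D3(BJ)/def2-SVP in the gas phase that comes to 50.9 kcal/mol. With the dispersion term removed, it gives a reaction energy in electronic energy between the minima at the two ends of the path at B3LYP/def2-SVP//B3LYP-D3(BJ)/def2-SVP in the gas phase that comes to 50.9 kcal/mol. The next level yields a reaction energy in electronic energy between the minima at the two ends of the path at M06-2X/def2-TZVP//B3LYP-D3(BJ)/def2-SVP in the gas phase that comes to 45.0 kcal/mol. The remaining level yields a reaction energy in electronic energy between the minima at the two ends of the path at ωB97M-V/def2-TZVP//B3LYP-D3(BJ)/def2-SVP in the gas phase that comes to 47.8 kcal/mol.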